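`COc1ccccc1[S@@+:1]([CH2-:2])[CH2:4][CH3:5]`

Sulfur S1 in `COc1ccccc1[S@@+:1]([CH2-:2])[CH2:4][CH3:5]` bears a formal positive charge and three carbon groups. One is a benzene ring with a methoxy group on the ring carbon next to the sulfur. One is the methylene carbon C2, which bears a formal negative charge. The third is an ethyl group: C4 is bonded to S1, and C5, its terminal carbon, holds H5.

Set beside the products, these structures give the whole step: `COc1ccccc1[S@@+:1]([CH2-:2])[CH2:4][CH3:5]>>COc1ccccc1[S:1][CH3:2].[CH2:4]=[CH2:5]`. As drawn, from left to right, this step is an alpha',beta elimination of a free sulfonium ylide over five centres, the ylide carbon taking the beta hydrogen, giving an alkene and a sulfide. One bond forms and two break: H5-C2 forms, H5-C5 breaks and C4-S1 breaks. C5-C4 rises to a double bond in the alkene.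

How high is the saddle point of this step, and how far does that number differ from one level to another? The saddle point and the minima on both sides were optimised at B3LYP-D3(BJ)/def2-SVP, the geometry's own level, and each other level is a single point on those geometries. Here the level is B3LYP-D3(BJ)/def2-SVP in the gas phase, energies are told in electronic energy and a barrier is measured from the reactant at its lowest located minimum, save where something else is named.

What barrier does each level give? The reference is a barrier of 12.5 kcal/mol in electronic energy above the reactant at its lowest located minimum at B3LYP-D3(BJ)/def2-SVP in the gas phase. With the dispersion term taken away, the calculation arrives at a barrier of 12.3 kcal/mol in electronic energy above the reactant at its lowest located minimum at B3LYP/def2-SVP//B3LYP-D3(BJ)/def2-SVP in the gas phase. A change of basis set brings a barrier of 13.8 kcal/mol in electronic energy above the reactant at its lowest located minimum at B3LYP-D3(BJ)/6-31G(d)//B3LYP-D3(BJ)/def2-SVP in the gas phase. The next basis set brings a barrier of 16.2 kcal/mol in electronic energy above the reactant at its lowest located minimum at B3LYP-D3(BJ)/def2-TZVP//B3LYP-D3(BJ)/def2-SVP in the gas phase. Two further levels change the density functional method: one yields a barrier of 20.2 kcal/mol in electronic energy above the reactant at its lowest located minimum at M06-2X/def2-TZVP//B3LYP-D3(BJ)/def2-SVP in the gas phase, and the other yields a barrier of 13.9 kcal/mol in electronic energy above the reactant at its lowest located minimum at PBE0-D3(BJ)/def2-SVP//B3LYP-D3(BJ)/def2-SVP in the gas phase.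

What separates the two sides of the step, the reactant on one and the sulfide `COc1ccccc1SC` with the alkene `C=C` on the other? The reference here is a reaction energy of -27.6 kcal/mol in electronic energy between the separate, relaxed molecules of the two sides at B3LYP-D3(BJ)/def2-SVP in the gas phase. With the dispersion term taken away, the step has a reaction energy of -34.4 kcal/mol in electronic energy between the separate, relaxed molecules of the two sides at B3LYP/def2-SVP//B3LYP-D3(BJ)/def2-SVP in the gas phase. The two basis sets already named bring a reaction energy of -28.8 kcal/mol in electronic energy between the separate, relaxed molecules of the two sides at B3LYP-D3(BJ)/6-31G(d)//B3LYP-D3(BJ)/def2-SVP in the gas phase and a reaction energy of -25.8 kcal/mol in electronic energy between the separate, relaxed molecules of the two sides at B3LYP-D3(BJ)/def2-TZVP//B3LYP-D3(BJ)/def2-SVP in the gas phase. The last two levels yield a reaction energy of -26.3 kcal/mol in electronic energy between the separate, relaxed molecules of the two sides at M06-2X/def2-TZVP//B3LYP-D3(BJ)/def2-SVP in the gas phase and a reaction energy of -23.1 kcal/mol in electronic energy between the separate, relaxed molecules of the two sides at PBE0-D3(BJ)/def2-SVP//B3LYP-D3(BJ)/def2-SVP in the gas phase.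

How far does the dispersion term move the barrier of this saddle point? At B3LYP-D3(BJ)/def2-SVP, in electronic energy, the D3(BJ) dispersion term moves the barrier, counted from the reactant at its lowest located minimum, by 0.2 kcal/mol: the two values count as about the same.

And each of the remaining levels, taken in the same order? With B3LYP-D3(BJ)/def2-SVP as the reference, B3LYP-D3(BJ)/6-31G(d)//B3LYP-D3(BJ)/def2-SVP gives a barrier, counted from the reactant at its lowest located minimum, that is 1.3 kcal/mol higher, in electronic energy in the gas phase. With B3LYP-D3(BJ)/def2-SVP as the reference, B3LYP-D3(BJ)/def2-TZVP//B3LYP-D3(BJ)/def2-SVP gives a barrier, counted from the reactant at its lowest located minimum, that is 3.7 kcal/mol higher, in electronic energy in the gas phase. With B3LYP-D3(BJ)/def2-SVP as the reference, M06-2X/def2-TZVP//B3LYP-D3(BJ)/def2-SVP gives a barrier, counted from the reactant at its lowest located minimum, that is 7.7 kcal/mol higher, in electronic energy in the gas phase. With B3LYP-D3(BJ)/def2-SVP as the reference, PBE0-D3(BJ)/def2-SVP//B3LYP-D3(BJ)/def2-SVP gives a barrier, counted from the reactant at its lowest located minimum, that is 1.4 kcal/mol higher, in electronic energy in the gas phase.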